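Two substituents can be read straight off `COC[C:2]1=[CH:5][C:3](=O)[C@H:8]1F>>COC/[C:2]([CH:5]=[C:3]=O)=[CH:8]\F`: a fluorine on C8 and a methoxymethyl group on C2. The step drawn here, read from left to right, is an electrocyclic ring opening of a cyclobutenone to a vinylketene.

The reactant is a four-membered carbocycle made up of C2, C5, C3 and C8. C2 and C5 share the ring double bond, and C3 is the ketone carbon, with its oxygen outside the ring. C5 bears one hydrogen and stands between C2 and C3. C8 is the saturated ring carbon, bonded to C2 and C3, and it bears the fluorine and one hydrogen; it is the one stereocentre of the reactant, drawn with a defined configuration. C2 bears no hydrogen. Its substituent is attached through a methylene carbon, which places the ether oxygen two bonds from C2, with a methyl group on that oxygen. The fluorine thus sits directly on a reacting atom, and the ketone carbon is itself one.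

All four ring bonds are involved. C3-C8 breaks, and the ring is lost with it. C3-C5 rises to a double bond, C2-C8 rises to a double bond, and C5-C2 drops to a single bond. The three bonds that stay in place join atoms that were already bonded, and each of them changes in order alone.

In the open-chain product `COC/[C:2]([CH:5]=[C:3]=O)=[CH:8]\F`, C3 bears the oxygen and belongs to a ketene unit with C5, while C8 is an alkene carbon carrying the fluorine and its hydrogen. The C2-C8 double bond of the product is drawn with the fluorine cis to the methoxymethyl group.

On geometries from B3LYP-D3(BJ)/def2-SVP throughout: electronic energies in the gas phase, with barriers from the reactant at its lowest located minimum. At B3LYP/def2-SVP this step's barrier is 22.3 kcal/mol, at B3LYP-D3(BJ)/def2-SVP 21.7 kcal/mol: a move by -0.6 kcal/mol. Of its class 578 steps are computed alike: for them that move has a median of -0.5 kcal/mol, and eight of ten lie between -1.3 kcal/mol and +0.1 kcal/mol: this step lies inside that span. The class's median move, -0.5 kcal/mol, is small: what counts on a next step of this class computed alike is the allowance: the barrier at B3LYP/def2-SVP with the median added came within 0.8 kcal/mol of the barrier at B3LYP-D3(BJ)/def2-SVP in eight of ten or more of these steps. This step's own sum, 21.8 kcal/mol, misses its barrier at B3LYP-D3(BJ)/def2-SVP by 0.1 kcal/mol: within the allowance.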